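The forecaster could see the drawn structures, the bonds that change, and the method to be used; it could see no energy and no geometry. The starting material is `CC(N)CC(=O)O`, an amino acid chain whose labelled form is `N[CH:9]([CH3:1])[CH2:2][C:3](=O)O`. It falls apart into `[CH2:2]=[CH:9]N` and `[CH3:1][C:3](=O)O`. Read off the drawing, the methyl carbon C1 leaves the amine-bearing carbon C9, that is, C9-C1 breaks. The same methyl carbon ends up on the carboxyl carbon, where C1-C3 forms. The link from the chain to the acid group, C2-C3, breaks. The reacting atoms C9, C1, C3 and C2 close a ring of four atoms at the transition state.

The forecaster reasoned that a saturated methyl group passed across such a tight cycle would overlap poorly with both of its partners. It thought that the amino group on C9 could help only slightly by feeding its lone pair into the developing double bond. It reasoned that the carboxyl carbon would be electrophilic enough to take the methyl group, but that these aids would not offset the penalty of the cycle. The barrier was therefore expected to be very high. The methyl group should sit roughly midway between C9 and C3, with both partial bonds expected to be long. The forecaster argued that the breaking bond would be the somewhat longer of the two because the receiving carbon is trigonal. It judged the bond count to be roughly balanced between the two sides, so the transition state should be central.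

Now to the optimised saddle point, starting with the new bond to the methyl group. The geometry has C1-C3 at 1.92 Å at the transition state, against C1-C3 at 1.50 Å at the product end of the path. The blind forecast of 2.05 Å for C1-C3 at the transition state is 0.13 Å longer than the calculated value and counts as a hit. The old bond to the methyl group starts with C9-C1 at 1.54 Å at the reactant end of the path, and at the saddle point the structure shows C9-C1 at 2.41 Å at the transition state. On that distance, the forecast of 2.15 Å for C9-C1 is 0.26 Å shorter than the calculated value. The third bond of the set is the one to the acid group, with C2-C3 at 1.51 Å at the reactant end of the path and C2-C3 at 1.54 Å at the transition state.

How far has each bond come? A word on terms: by bond order is meant the Wiberg bond order in the IAO basis, by charge the IAO charge, at B3LYP-D3(BJ)/def2-SVP. For the methyl group, C9-C1 has made 81% of its change in bond order at the transition state, and C1-C3 has made 56% of its change in bond order. For the chain, C2-C3 has made 9% of its change in bond order. The calculation also finds that on average the three forming and breaking bonds stand at 49% of their change in bond order. As to where the saddle point lies, the blind forecast that the transition state would be central holds: the saddle point is central.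

That leaves the energy. For what comes next, the level is ωB97M-V/def2-TZVP//B3LYP-D3(BJ)/def2-SVP in the gas phase and the energies are given in electronic energy, unless something else is named; a barrier is counted from the minimum at the reactant end of the path. The products end gives a reaction energy of 16.3 kcal/mol in electronic energy between the minima at the two ends of the path at ωB97M-V/def2-TZVP//B3LYP-D3(BJ)/def2-SVP in the gas phase. The climb to the saddle point is a barrier in electronic energy above the minimum at the reactant end of the path at ωB97M-V/def2-TZVP//B3LYP-D3(BJ)/def2-SVP in the gas phase that comes to 85.8 kcal/mol. The blind forecast of 72.0 kcal/mol for the barrier in electronic energy above the minimum at the reactant end of the path at ωB97M-V/def2-TZVP//B3LYP-D3(BJ)/def2-SVP in the gas phase lies 13.8 kcal/mol under the calculated value.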